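Let us put the step on the board as drawn: `COC(=O)c1ccc([C:3]#[N+:2][N-:6][C:4](C2CC2)=[O:8])cc1>>COC(=O)c1ccc(-[c:3]2[n:2][n:6][c:4](C3CC3)[o:8]2)cc1`. On the left, C3 carries a benzene ring with the ester group para to it, and C3 is drawn triply bonded to N2. N2 bears the formal plus charge and N6 the formal minus charge. At the other end of the chain, C4 carries a cyclopropane ring and is double-bonded to O8. Now we read across to the right. C3-O8 forms. C4-O8 drops to a single bond. N6-C4 gains double-bond character, and C3-N2 drops from a triple to a double bond. The product holds a five-membered ring with two nitrogens and one oxygen, and the ester group and the cyclopropane ring stand on the outside of the drawing, attached as they were.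

As drawn, from left to right, this step is a ring closure of an N-acyl nitrile imine to a 1,3,4-oxadiazole.

So we have two questions for the board. How high is the barrier on the way to that ring? And how far does the number differ from level to level, on one set of structures? The saddle point and the minima on both sides are optimised at B3LYP-D3(BJ)/def2-SVP, and every other level we look at is a single point on those structures. Unless something else is named, an energy here is an electronic energy at B3LYP-D3(BJ)/def2-SVP in the gas phase and a barrier is counted from the reactant at its lowest located minimum. The calculation gives a barrier of 7.1 kcal/mol above the reactant at its lowest located minimum, in electronic energy at B3LYP-D3(BJ)/def2-SVP in the gas phase. The whole step comes to a -30.6 kcal/mol reaction energy between the reactant and the product, each at its lowest located minimum, in electronic energy at B3LYP-D3(BJ)/def2-SVP in the gas phase.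

Let us begin the single points with B3LYP/def2-SVP. What do we read there? The saddle point stands at a barrier of 8.5 kcal/mol above the reactant at its lowest located minimum, in electronic energy at B3LYP/def2-SVP//B3LYP-D3(BJ)/def2-SVP in the gas phase. The step as a whole comes out with a -29.5 kcal/mol reaction energy between the reactant and the product, each at its lowest located minimum, in electronic energy at B3LYP/def2-SVP//B3LYP-D3(BJ)/def2-SVP in the gas phase. Set against B3LYP-D3(BJ)/def2-SVP, B3LYP/def2-SVP//B3LYP-D3(BJ)/def2-SVP raises the barrier, counted from the reactant at its lowest located minimum, by 1.4 kcal/mol; both barriers are in electronic energy in the gas phase.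

Next on the board is M06-2X/6-31G(d). What is the barrier now? The same structures yield a barrier of 7.7 kcal/mol above the reactant at its lowest located minimum, in electronic energy at M06-2X/6-31G(d)//B3LYP-D3(BJ)/def2-SVP in the gas phase. For the step as a whole we write down a -40.0 kcal/mol reaction energy between the reactant and the product, each at its lowest located minimum, in electronic energy at M06-2X/6-31G(d)//B3LYP-D3(BJ)/def2-SVP in the gas phase. Set against B3LYP-D3(BJ)/def2-SVP, M06-2X/6-31G(d)//B3LYP-D3(BJ)/def2-SVP moves the barrier, counted from the reactant at its lowest located minimum, by 0.6 kcal/mol: the two values count as about the same; both barriers are in electronic energy in the gas phase.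

We keep that functional and change the basis set, which brings us to M06-2X/def2-TZVP. The computed saddle point stands at a barrier of 9.1 kcal/mol above the reactant at its lowest located minimum, in electronic energy at M06-2X/def2-TZVP//B3LYP-D3(BJ)/def2-SVP in the gas phase. Beside it we write a -36.2 kcal/mol reaction energy between the reactant and the product, each at its lowest located minimum, in electronic energy at M06-2X/def2-TZVP//B3LYP-D3(BJ)/def2-SVP in the gas phase. Set against B3LYP-D3(BJ)/def2-SVP, M06-2X/def2-TZVP//B3LYP-D3(BJ)/def2-SVP raises the barrier, counted from the reactant at its lowest located minimum, by 2.0 kcal/mol; both barriers are in electronic energy in the gas phase.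

One level remains, PBE0-D3(BJ)/def2-TZVP. What does it give for the same saddle point? We write down a barrier of 7.2 kcal/mol above the reactant at its lowest located minimum, in electronic energy at PBE0-D3(BJ)/def2-TZVP//B3LYP-D3(BJ)/def2-SVP in the gas phase. The last entry for the whole step is a -35.6 kcal/mol reaction energy between the reactant and the product, each at its lowest located minimum, in electronic energy at PBE0-D3(BJ)/def2-TZVP//B3LYP-D3(BJ)/def2-SVP in the gas phase. Set against B3LYP-D3(BJ)/def2-SVP, PBE0-D3(BJ)/def2-TZVP//B3LYP-D3(BJ)/def2-SVP moves the barrier, counted from the reactant at its lowest located minimum, by 0.1 kcal/mol: the two values count as about the same; both barriers are in electronic energy in the gas phase.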